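`CC/[CH:5]=[CH:2]/[CH:7]=[CH2:6].CCOC(=O)[C:8]#[CH:1]`

Question: what is the barrier of this step, and how does its number depend on the starting point of the count, the level of theory and the medium?

An ethyl group sits on C5, one end of the chain C5, C2, C7, C6 in `CC/[CH:5]=[CH:2]/[CH:7]=[CH2:6]`, and C6 is a bare methylene end. An ester group sits on C8 of the triple bond in `CCOC(=O)[C:8]#[CH:1]`, and C1 carries only hydrogen. The step as drawn is `CC/[CH:5]=[CH:2]/[CH:7]=[CH2:6].CCOC(=O)[C:8]#[CH:1]>>CCOC(=O)[C:8]1=[CH:1][CH2:6][CH:7]=[CH:2][C@@H:5]1CC`. C6-C1 forms and C5-C8 forms, so a ring of six carbons closes. C7-C2 rises to a double bond. C6-C7 drops to a single bond, C2-C5 drops to a single bond, and C1-C8 drops from a triple to a double bond.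

As drawn, from left to right, this step is a Diels-Alder reaction with an alkyne as the dienophile.

Turning an acyl group about its bond to the alkyne carbon can give more than one saddle point, and only one of them is given here, so its barrier is not shown to be the lowest; in a check of twelve reactions of ester and ketone alkynes (b3lyp-d3bj with def2-svp, three starts each, one group turned) two or three were found, the next about as high as the lowest on ten.

From the structures one would expect the ester group to lower the empty orbital of the alkyne and to make C1 the more electrophilic carbon. The forecaster reasoned that the ethyl group should raise the filled orbital of its partner, with the largest coefficient at C6. It concluded that pairing C6 with C1 and C5 with C8 should be favourable. The forecaster argued that bending a linear geometry should cost energy, and it expected the ethyl group on C5 to add a cost at the bond to C8. The need for an s-cis shape should cost a little more. For the reaction energy, the forecaster reasoned that turning an alkyne pi bond into a sigma bond should bring a larger gain than in an alkene. Conjugation of the new ring double bond with the ester group should add a little to that gain.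

Now the barrier itself. Unless something else is named, barriers are counted from the separated molecules and given in electronic energy, in the gas phase, at ωB97M-V/def2-TZVP//B3LYP-D3(BJ)/def2-SVP. The calculation places the saddle point at a 17.3 kcal/mol barrier above the separated molecules, in electronic energy at ωB97M-V/def2-TZVP//B3LYP-D3(BJ)/def2-SVP in the gas phase. The blind forecast of 21.0 kcal/mol for the barrier in electronic energy above the separated molecules at ωB97M-V/def2-TZVP//B3LYP-D3(BJ)/def2-SVP in the gas phase turned out 3.7 kcal/mol too high.

The complex of the two partners offers another starting point, and the same saddle point stands at an 18.5 kcal/mol barrier above the complex of the two partners, in electronic energy at ωB97M-V/def2-TZVP//B3LYP-D3(BJ)/def2-SVP in the gas phase. The two zeros lie apart at the level of the geometries too: counted from the complex of the two partners the barrier in electronic energy at B3LYP-D3(BJ)/def2-SVP in the gas phase is 2.7 kcal/mol higher than counted from the separated molecules. The depth of the complex is no sharp number here: in a double-zeta basis close partners borrow each other's basis functions, and that lowers both the complex and the transition state by a few kcal/mol against the separated molecules.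

Next comes the level of theory: one set of structures, the saddle point and the minima on both sides as optimised at B3LYP-D3(BJ)/def2-SVP, gives a barrier in electronic energy above the separated molecules in the gas phase of 10.5 kcal/mol at B3LYP-D3(BJ)/def2-SVP, 13.3 kcal/mol at B3LYP-D3(BJ)/def2-TZVP, 9.2 kcal/mol at PBE0-D3(BJ)/def2-SVP, 11.2 kcal/mol at PBE0-D3(BJ)/def2-TZVP and 17.3 kcal/mol at ωB97M-V/def2-TZVP. Step by step, going from B3LYP-D3(BJ)/def2-SVP to B3LYP-D3(BJ)/def2-TZVP//B3LYP-D3(BJ)/def2-SVP, in electronic energy in the gas phase, raises the barrier, counted from the separated molecules, by 2.8 kcal/mol. With the other functional, going from B3LYP-D3(BJ)/def2-SVP to PBE0-D3(BJ)/def2-SVP//B3LYP-D3(BJ)/def2-SVP, in electronic energy in the gas phase, lowers the barrier, counted from the separated molecules, by 1.3 kcal/mol. With its larger basis, going from B3LYP-D3(BJ)/def2-SVP to PBE0-D3(BJ)/def2-TZVP//B3LYP-D3(BJ)/def2-SVP, in electronic energy in the gas phase, moves the barrier, counted from the separated molecules, by 0.7 kcal/mol: the two values count as about the same.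

The continuum models come last among the settings. The barrier, counted from the separated molecules, moves by 0.3 kcal/mol on the way from the gas phase into a conductor-like polarizable continuum model of acetonitrile, at B3LYP-D3(BJ)/def2-SVP, in electronic energy: the two values count as about the same, and the barrier, counted from the separated molecules, moves by 0.2 kcal/mol on the way from the gas phase into the SMD (solvation model based on density) continuum model of acetonitrile, at B3LYP-D3(BJ)/def2-SVP, in electronic energy: the two values count as about the same. Then comes toluene: the barrier, counted from the separated molecules, moves by 0.2 kcal/mol on the way from the gas phase into a conductor-like polarizable continuum model of toluene, at B3LYP-D3(BJ)/def2-SVP, in electronic energy: the two values count as about the same, and the barrier, counted from the separated molecules, moves by 0.4 kcal/mol on the way from the gas phase into the SMD (solvation model based on density) continuum model of toluene, at B3LYP-D3(BJ)/def2-SVP, in electronic energy: the two values count as about the same.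

The step leads to `CCOC(=O)C1=CCC=C[C@@H]1CC`. The two sides show a reaction energy that comes to -69.4 kcal/mol between the separate, relaxed molecules of the two sides, in electronic energy at ωB97M-V/def2-TZVP//B3LYP-D3(BJ)/def2-SVP in the gas phase. The blind forecast of -45.0 kcal/mol for the reaction energy in electronic energy between the separate, relaxed molecules of the two sides at ωB97M-V/def2-TZVP//B3LYP-D3(BJ)/def2-SVP in the gas phase turned out 24.4 kcal/mol too high. The path shows a reaction energy that comes to -67.8 kcal/mol between the minima at the two ends of the path, in electronic energy at ωB97M-V/def2-TZVP//B3LYP-D3(BJ)/def2-SVP in the gas phase. The geometry's own level gives a reaction energy that comes to -68.5 kcal/mol between the minima at the two ends of the path, in electronic energy at B3LYP-D3(BJ)/def2-SVP in the gas phase.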